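How much does the barrier of this step depend on the level of theory I choose?

Let us start from the drawing, because every number belongs to these structures: `[CH:4]#[N+:5][S-:2].C[C:9](C)=[CH:6]c1ncco1>>C[C:9]1(C)[S:2][N:5]=[CH:4][C@@H:6]1c1ncco1`. In the left-hand molecule, C4 carries one hydrogen and is triply bonded to N5, and N5 carries S2. The formal positive charge stands on N5 and the formal negative charge on S2. In the alkene, C9 carries two methyl groups, while C6 carries one hydrogen and the oxazole ring. Two new bonds form, C4-C6 and S2-C9. C6-C9 drops to a single bond, and C4-N5 ends as the double bond of the product. The atoms S2, N5, C4, C6 and C9 make up the five-membered ring of the product, with the methyl groups still on C9 and the oxazole ring still on C6.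

As drawn, from left to right, this step is a 1,3-dipolar cycloaddition of a nitrile sulfide to an alkene.

The saddle point and the minima on both sides were optimised at B3LYP-D3(BJ)/def2-SVP. The other two levels, B3LYP-D3(BJ)/def2-TZVP and ωB97X-D/def2-SVP, are single points on those geometries. That leaves three questions for you. What does changing the basis set do to this barrier? What does changing the functional do to it? And how high is the barrier at each of the three levels?

For everything that comes next, barriers are counted from the separated molecules; unless something else is named they are given in electronic energy, in the gas phase, at B3LYP-D3(BJ)/def2-SVP.

Take the basis set to begin with, keeping the functional: in electronic energy in the gas phase, the change from B3LYP-D3(BJ)/def2-SVP to B3LYP-D3(BJ)/def2-TZVP//B3LYP-D3(BJ)/def2-SVP raises the barrier, counted from the separated molecules, by 2.4 kcal/mol. Now keep the basis set of the optimisation and change the functional: in electronic energy in the gas phase, the change from B3LYP-D3(BJ)/def2-SVP to ωB97X-D/def2-SVP//B3LYP-D3(BJ)/def2-SVP raises the barrier, counted from the separated molecules, by 3.9 kcal/mol.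

Those are the shifts, and the heights come in the same order of levels: with the saddle point and the minima on both sides kept as optimised at B3LYP-D3(BJ)/def2-SVP, the barrier in electronic energy above the separated molecules in the gas phase comes to 7.1 kcal/mol at B3LYP-D3(BJ)/def2-SVP, 9.5 kcal/mol at B3LYP-D3(BJ)/def2-TZVP and 11.0 kcal/mol at ωB97X-D/def2-SVP.

What about the two sides of the step, the starting molecules and the ring of the product? The calculation assigns the step a reaction energy of -39.9 kcal/mol in electronic energy between the separate, relaxed molecules of the two sides at B3LYP-D3(BJ)/def2-SVP in the gas phase. With the basis set changed, the step has a reaction energy of -37.0 kcal/mol in electronic energy between the separate, relaxed molecules of the two sides at B3LYP-D3(BJ)/def2-TZVP//B3LYP-D3(BJ)/def2-SVP in the gas phase. With the functional changed, it has a reaction energy of -47.3 kcal/mol in electronic energy between the separate, relaxed molecules of the two sides at ωB97X-D/def2-SVP//B3LYP-D3(BJ)/def2-SVP in the gas phase. Outside that comparison, ωB97M-V/def2-TZVP, which benchmarks usually find more accurate, gives this step a reaction energy of -49.1 kcal/mol on the same geometries. ωB97M-V/def2-TZVP also gives this step a barrier of 11.1 kcal/mol, though there it is not clearly the better level.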